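The question is which bonds change in the step `CCOC(=O)[C@@H]1[C@@H](C)[C@@H:5]2[C:1](=O)[O:9][C@H:7]1[CH:4]=[CH:3]2>>O=[C:1]=[O:9].CCOC(=O)[C@@H]1[C@@H](C)[CH:5]=[CH:3][CH:4]=[CH:7]1`, and what correction its barrier carries. The left side holds one molecule, a bicyclic skeleton with the bridgehead carbons C5 and C7. C5 bears one hydrogen, the carbonyl carbon C1 and the alkene carbon C3, and its fourth neighbour is the ring carbon that carries the methyl group. C7 bears one hydrogen, the lactone oxygen O9 and the alkene carbon C4, and its fourth neighbour is the ring carbon that carries the ethyl ester group. Those two substituted ring carbons are bonded to each other and form one of three two-atom bridges between C5 and C7. The second bridge is C3 and C4, joined by a double bond. The third is the lactone unit, C1 and O9, with the carbonyl oxygen on C1. The step drawn here, read from left to right, is a retro-Diels-Alder loss of carbon dioxide from the bicyclic adduct of a 2-pyrone and an alkene. C5-C1 breaks, and C7-O9 breaks. The whole lactone bridge departs as carbon dioxide, the first product, in which O9-C1 rises to a double bond. In the six-membered carbon ring of the second product, C5-C3 rises to a double bond, C4-C7 rises to a double bond, and C3-C4 drops to a single bond. C5 and C7 now each bear one hydrogen as alkene carbons, and the ring holds a conjugated diene. B3LYP-D3(BJ)/def2-SVP for energies, geometries and harmonic frequencies alike, an ideal gas at 298.15 K and 1 atm; in this class one molecule passes through the saddle point, and barriers count from the reactant at its lowest located minimum. Zero-point energy, thermal enthalpy and entropy all change on the way up; the first two changes, and minus the temperature times the third, make the electronic barrier a free energy of activation. This step's barrier goes from 31.1 kcal/mol in electronic energy to 28.5 kcal/mol in free energy: by -2.6 kcal/mol. By itself the entropy term is -0.4 kcal/mol: on one molecule's way to the saddle point, translation and nearly all rotation stay as they were. Four in five of 244 counted steps of the class show a correction from -3.5 kcal/mol to -2.6 kcal/mol, median -3.0 kcal/mol; this step's correction lies at the upper end of that range. On a further step of the class take 3.0 kcal/mol off the electronic barrier and keep a margin of 0.5 kcal/mol: that held in at least four of five counted steps. For this step the median correction gives 28.1 kcal/mol, the computed barrier 28.5 kcal/mol: a gap of 0.4 kcal/mol, inside the margin. This step's electronic barrier is better taken from ωB97M-V/def2-TZVP, which on the same geometries gives 38.4 kcal/mol.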